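`CC(C)(C)[S@@:1](=O)[O:4][CH2:9][C:2](C(=O)C(F)(F)F)=[CH2:8]`

C8-S1 is the bond to be made and C9-O4 the bond to be broken in `CC(C)(C)[S@@:1](=O)[O:4][CH2:9][C:2](C(=O)C(F)(F)F)=[CH2:8]>>CC(C)(C)[S:1](=O)([CH2:8][C:2](C(=O)C(F)(F)F)=[CH2:9])=[O:4]`. The step drawn here, read from left to right, is a [2,3] rearrangement of an allyl sulfinate to an allyl sulfone. The reactant, `[CH2:8]=[C:2]([CH2:9][O:4][S@:1](=O)C(C)(C)C)C(=O)C(F)(F)F`, is an open chain with no ring in it. Sulfur S1 carries a tert-butyl group, one oxygen joined by a double bond, and O4 joined by a single bond, and it is a stereocentre, drawn with one defined configuration. O4 leads on to the methylene carbon C9, and C9 is bonded to C2. C2 is the inner carbon of the alkene: it has a double bond to the methylene end C8, and it bears a ketone carbonyl whose carbon carries a trifluoromethyl group. The reacting atoms run S1, O4, C9, C2, C8 along this chain, with four bonds between sulfur and C8. At the saddle point these atoms form a ring of five. The product, `[CH2:9]=[C:2]([CH2:8][S:1](=O)(=[O:4])C(C)(C)C)C(=O)C(F)(F)F`, has its new C8-S1 bond, which puts sulfur directly on carbon. O4-S1 rises to a double bond, and S1 now bears two doubly bonded oxygens, the tert-butyl group and C8. C8-C2 drops to a single bond, and C2-C9 rises to a double bond, with C9 as the new methylene end. Gas phase, electronic energies, barriers from the reactant at its lowest located minimum; the geometries come from B3LYP-D3(BJ)/def2-SVP. -4.3 kcal/mol: by so much this step's barrier moves from B3LYP-D3(BJ)/def2-SVP, 27.0 kcal/mol, to ωB97M-V/def2-TZVP, 22.7 kcal/mol. The 98 steps of its class computed alike show +0.7 kcal/mol in the median for that change, eight of ten between -0.7 kcal/mol and +1.6 kcal/mol: this step lies under the lower end of that span. The class moves by +0.7 kcal/mol in the median, by less than its allowance; on a single step the median may help or not; what carries over to a next step computed alike is the barrier at B3LYP-D3(BJ)/def2-SVP plus the class's median, with an allowance of 1.4 kcal/mol, as an estimate of the barrier at ωB97M-V/def2-TZVP: in the class itself that held for eight of ten or more of the steps. With no median added, this step's two barriers, 27.0 kcal/mol and 22.7 kcal/mol, are 4.3 kcal/mol apart; adding the median gives 27.7 kcal/mol and leaves 5.0 kcal/mol: outside the allowance; here the barrier at B3LYP-D3(BJ)/def2-SVP taken as it is lies nearer than the sum. None of the 98 steps counted is this step.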